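`CC(=O)/[CH:4]=[N+:5](/C)[O-:3].CO[CH:1]=[CH2:2]`

Trust no barrier until it is clear which bonds it pays for and which level of theory stands behind it. Start with the ring in which the bonds change: at the saddle point the reacting atoms C1, C2, C4, N5 and O3 form a ring of five atoms, in the exo arrangement, with the acetyl carbonyl group s-trans to the C4-N5 double bond. The whole step is `CC(=O)/[CH:4]=[N+:5](/C)[O-:3].CO[CH:1]=[CH2:2]>>CO[C@@H:1]1[O:3][N:5](C)[C@H:4](C(C)=O)[CH2:2]1`.

What do the drawn structures say? In `CC(=O)/[CH:4]=[N+:5](/C)[O-:3]` the carbon C4 carries the acetyl group and is doubly bonded to N5, which bears a methyl group, a formal positive charge and the negatively charged O3. In `CO[CH:1]=[CH2:2]` the carbon C1 carries the methoxy group and C2 is the methylene end. Two bonds form: C4-C2 forms and O3-C1 forms. Within the partners, C4-N5 drops to a single bond and C2-C1 drops to a single bond. The result is `CO[C@@H:1]1[O:3][N:5](C)[C@H:4](C(C)=O)[CH2:2]1`, a ring of five members as drawn, free of formal charges.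

What must be fixed before any energy can be quoted? The convention comes at this point: the level is B3LYP-D3(BJ)/def2-SVP in the gas phase and the energies are given in electronic energy, unless something else is named; a barrier is counted from the separated molecules. The saddle point and the minima on both sides were optimised at that level, and every other level enters as a single point on those structures.

Two things are open. How far does the barrier of this step differ when another level evaluates the same structures? And in which direction does each change of level act?

Take the shifts by name, one level after another. To begin, going from B3LYP-D3(BJ)/def2-SVP to B3LYP-D3(BJ)/def2-TZVP//B3LYP-D3(BJ)/def2-SVP, in electronic energy in the gas phase, raises the barrier, counted from the separated molecules, by 4.7 kcal/mol. For the next level, going from B3LYP-D3(BJ)/def2-SVP to PBE0-D3(BJ)/def2-TZVP//B3LYP-D3(BJ)/def2-SVP, in electronic energy in the gas phase, raises the barrier, counted from the separated molecules, by 3.2 kcal/mol. Then comes the third of the other levels: going from B3LYP-D3(BJ)/def2-SVP to ωB97X-D/def2-SVP//B3LYP-D3(BJ)/def2-SVP, in electronic energy in the gas phase, raises the barrier, counted from the separated molecules, by 2.4 kcal/mol. The remaining level completes the set: going from B3LYP-D3(BJ)/def2-SVP to ωB97X-D/def2-TZVP//B3LYP-D3(BJ)/def2-SVP, in electronic energy in the gas phase, raises the barrier, counted from the separated molecules, by 7.0 kcal/mol.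

A shift is only a difference, and a sceptic asks what heights stand behind it. In the same order of levels, keeping the structures of the saddle point and of the minima on both sides as B3LYP-D3(BJ)/def2-SVP gave them, the barrier in electronic energy above the separated molecules in the gas phase is 6.8 kcal/mol at B3LYP-D3(BJ)/def2-SVP, 11.5 kcal/mol at B3LYP-D3(BJ)/def2-TZVP, 10.0 kcal/mol at PBE0-D3(BJ)/def2-TZVP, 9.1 kcal/mol at ωB97X-D/def2-SVP and 13.7 kcal/mol at ωB97X-D/def2-TZVP.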